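Let us put the step on the board and read it slowly: `C/[C:6](=[CH:8]/[C:2](C(F)(F)F)=[O:7])[O:4][C:1](=O)c1ccc(C#N)cc1>>C[C:6](/[CH:8]=[C:2](/C(F)(F)F)[O:7][C:1](=O)c1ccc(C#N)cc1)=[O:4]`.

The forecaster pictured C1 bridging both oxygens in a closed cycle through C6, C8 and C2.

The step drawn here, read from left to right, is a 1,5-shift of an acyl group between the two oxygens of an enol ester of a 1,3-dicarbonyl compound.

Let us walk round the drawing. On the left, the benzoyl carbon C1 carries a ring with a cyano group and is tied to O4. O4 sits on C6, and C6 also bears a methyl group and a double bond to C8. From C8 we go on to C2, which bears the trifluoromethyl group and a double bond to O7. On the right, the benzoyl group stands on O7. So O7-C1 forms and O4-C1 breaks. C6-O4 rises to a double bond and O7-C2 drops to a single bond. C2-C8 rises to a double bond and C8-C6 drops to a single bond.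

What can we make of this with only the drawing in hand? The forecaster reasoned that the carbonyl at C1 must pyramidalize on the way to the bridge. It thought both carbon-oxygen partial bonds would be long, and it expected the barrier to carry both costs. The trifluoromethyl group on C2 was thought to drain electron density from O7. The forecaster argued that this would leave O7 a poorer nucleophile than O4. One would then expect the forming bond to O7 to stay somewhat longer than the breaking bond to O4. The forecaster judged the cyclic array to be nearly symmetric, so it expected a central saddle point.

Now we turn to the calculation and look at the crossing itself. The path has a single stage, and the saddle point carries a single imaginary frequency of 391i cm-1.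

Take the bond that the benzoyl group leaves. On the board go O4-C1 measuring 1.38 Å at the reactant end of the path and O4-C1 measuring 1.77 Å at the transition state. The forecast of 1.80 Å for O4-C1 is 0.03 Å longer than the calculated value and counts as a hit.

Now the other oxygen. Beside those figures we set O7-C1 measuring 1.39 Å at the product end of the path and O7-C1 measuring 1.77 Å at the transition state. The forecast of 1.95 Å for O7-C1 is 0.18 Å longer than the calculated value. O7-C1 at the transition state, 1.77 Å, and O4-C1, 1.77 Å, are about the same.

Next comes the height of the climb from the reactant to this saddle. Unless something else is named, an energy here is an electronic energy at ωB97M-V/def2-TZVP on geometries from B3LYP-D3(BJ)/def2-SVP in the gas phase, and a barrier is counted from the reactant at its lowest located minimum. For the climb itself, on the geometries optimised at B3LYP-D3(BJ)/def2-SVP, the saddle point's and those of the minima on both sides, the barrier in electronic energy above the reactant at its lowest located minimum in the gas phase comes to 15.7 kcal/mol at B3LYP-D3(BJ)/def2-SVP, 19.8 kcal/mol at M06-2X/6-311+G(d,p), 19.7 kcal/mol at M06-2X/6-31G(d), 18.2 kcal/mol at ωB97X-D/6-311+G(d,p) and 17.6 kcal/mol at ωB97M-V/def2-TZVP. The blind forecast of 29.0 kcal/mol for the barrier in electronic energy above the reactant at its lowest located minimum at ωB97M-V/def2-TZVP//B3LYP-D3(BJ)/def2-SVP in the gas phase lies 11.4 kcal/mol over the calculated value. Between the two sides of the step, the calculation sets a 0.0 kcal/mol reaction energy in electronic energy between the separate, relaxed molecules of the two sides at ωB97M-V/def2-TZVP//B3LYP-D3(BJ)/def2-SVP in the gas phase.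

That leaves the electrons and the look of the crossing. We need a yardstick here: by bond order is meant the Wiberg bond order in the IAO basis, by charge the IAO charge, at B3LYP-D3(BJ)/def2-SVP. At the saddle point we note a bond order of 0.45 for O7-C1 at the transition state and a bond order of 0.45 for O4-C1. On the side of O7 the chain shows a bond order of 1.40 for O7-C2 and a bond order of 1.41 for C2-C8. On the side of O4 we read a bond order of 1.44 for C6-O4 and a bond order of 1.30 for C8-C6.

What about the charges on the atoms that trade partners? The calculation places O4 with a charge of -0.32 e at the reactant end of the path and O4 with a charge of -0.38 e at the transition state. At the benzoyl carbon we find C1 with a charge of 0.52 e at the reactant end of the path and C1 with a charge of 0.53 e at the transition state.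

How far have the two main bonds come? O7-C1 stands at 46% of its change in bond order, and O4-C1 stands at 54% of its change in bond order. On average the two forming and breaking bonds stand at 50% of their change in bond order. In the motion across the saddle, O7-C1 makes up 49% of the stretching of the two forming and breaking bonds in the imaginary mode, and O4-C1 makes up 51% of the stretching of the two forming and breaking bonds in the imaginary mode.

And the position of the crossing along the path? The blind forecast that the transition state would be central holds: the saddle point is central.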